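Let us begin with the ring of atoms in which the bonds change, and for that you need the reaction in front of you: `COC(=O)C[N+:1](=[CH2:6])[O-:5].N#C[C:3]#[C:7]C#N>>COC(=O)C[N:1]1[CH2:6][C:3](C#N)=[C:7](C#N)[O:5]1`. As drawn, from left to right, this step is a 1,3-dipolar cycloaddition of a nitrone to an alkyne.

Which atoms make up that ring? At the transition state the reacting atoms form a ring of five: N1, O5 and C6 come from the nitrone, C3 and C7 from the alkyne. Walk round it and you meet C6, N1, O5, C7, C3, and then C6 again.

Now take the partners one at a time. The nitrone is `[CH2:6]=[N+:1]([O-:5])CC(=O)OC`. N1 carries the formal positive charge and has a double bond to C6. O5 carries the formal negative charge and has a single bond to N1. C6 is a methylene end: it bears two hydrogens and no other group. O5 bears no other group at all.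

What else sits on N1? A methylene group, and that methylene is joined to the carbonyl carbon of a methyl ester. So the ester group stands outside the ring of reacting atoms, with one carbon between it and N1.

The alkyne is `N#C[C:3]#[C:7]C#N`. C3 and C7 are joined by a triple bond, and each of them bears one cyano group. Neither carries a hydrogen. The two ends of the alkyne are alike as drawn.

What must change between the two sides of the arrow? Two bonds form. C6-C3 forms between the methylene end and one alkyne carbon, and O5-C7 forms between the oxygen and the other alkyne carbon. C6-N1 drops to a single bond. C3-C7 drops to a double bond. N1-O5 is drawn as a single bond on both sides of the arrow.

And what do you have at the end? The product is `COC(=O)C[N:1]1[CH2:6][C:3](C#N)=[C:7](C#N)[O:5]1`, a neutral molecule with a ring of five atoms, in which N1 is bonded to both O5 and C6. The formal charges on N1 and O5 are gone. C3 and C7 each still bear their cyano group, now on the ring's double bond, and N1 still bears the methylene group with the ester.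

At B3LYP-D3(BJ)/def2-SVP in the gas phase: electronic energies, counted from the complex of the two partners; a bond's progress is the share made of its change in Wiberg bond order between the path's two ends. The barrier comes to 8.5 kcal/mol, the reaction energy to -42.8 kcal/mol. The saddle point has C6-C3 at 2.26 Å (bond order 0.29) and O5-C7 at 2.06 Å (bond order 0.32). There the two forming bonds have come 28% of their way on the mean; in its class, 223 steps computed alike, the median is 31% and eight of ten lie between 28% and 33%: this step lies at the lower edge of that span, within a point of its end. Cut in two at their median reaction energy, -43.3 kcal/mol, these steps part so: the more downhill half has its saddle points at a median of 29%, the other half at 32%: in this class the bonds have come less far at the saddle points of the more downhill steps; this step is of the less downhill half. Three classes, computed alike and ordered by their median reaction energies, each with that median and, behind it, the median of how far the bonds have come at its saddle points: this step's class, 223 steps: -43.3 kcal/mol, 31%; a [2+2] cycloaddition of two ketenes to a cyclobutane-1,3-dione, 68 steps: -27.8 kcal/mol, 39%; a Diels-Alder reaction of an azine with an alkene, 210 steps: -7.0 kcal/mol, 42%. Eight of ten or more of the steps of this step's class keep within 3 points of its median; allow for as much on a next step of the class; less far the more downhill that next step is. At the more reliable ωB97M-V/def2-TZVP the median reaction energy for the Diels-Alder reaction of an azine with an alkene would be about -13 kcal/mol in place of -7.0 kcal/mol.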